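I read what is drawn. First the diene: `Cl[C:8]1=[CH:2][CH:6]=[CH:3]C1`. Chlorine sits on C8, one end of the chain C8, C2, C6, C3. The other end, C3, bears only hydrogen. A methylene joins C3 to C8 and closes the five-membered ring. Now the aldehyde: `FC(F)[CH:5]=[O:1]`. A difluoromethyl group sits on C5, and C5 is double-bonded to O1.

I see two pairings. In the meta pairing, C3-C5 and C8-O1 form. The drawing for the endo path is `Cl[C:8]1=[CH:2][CH:6]=[CH:3]C1.FC(F)[CH:5]=[O:1]>>FC(F)[C@H:5]1[C@@H:3]2C[C@@:8](Cl)([CH:2]=[CH:6]2)[O:1]1`. In the ortho pairing, C8-C5 and C3-O1 form. On every path, C5-O1, C8-C2 and C6-C3 drop to single bonds and C2-C6 rises to a double bond. Each pairing comes as endo and as exo, with the same bonds. I write down the four products: endo meta `FC(F)[C@@H]1O[C@]2(Cl)C=C[C@H]1C2`, exo ortho `FC(F)[C@@H]1O[C@H]2C=C[C@]1(Cl)C2`, endo ortho `FC(F)[C@H]1O[C@H]2C=C[C@]1(Cl)C2`, exo meta `FC(F)[C@@H]1O[C@@]2(Cl)C=C[C@@H]1C2`.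

What would one expect from the structures? The forecaster reasoned that the chlorine would donate weakly through its lone pairs and build up density at C3. It reasoned that the electrophilic C5 should therefore bond to C3. The forecaster thought that a carbon bearing both chlorine and oxygen would be stabilised. It reasoned that the ortho pairing would put the difluoromethyl group beside the chlorine. The forecaster expected favourable overlap and an attractive contact for that group in the endo approach. It thought that the exo approach would push the group toward the ring methylene. The forecaster expected that endo would lie below exo within each pairing, and that the meta pair would be lowest overall.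

For the energies, the setting, unless another is named: electronic energy, ωB97M-V/def2-TZVP//B3LYP-D3(BJ)/def2-SVP, the gas phase, with a barrier measured from the separated molecules. The blind forecast that the barriers would rise in the order the endo meta path, the exo meta path, the endo ortho path and the exo ortho path holds as far as the calculation tells them apart: in rising order of the barrier in electronic energy above the separated molecules at ωB97M-V/def2-TZVP//B3LYP-D3(BJ)/def2-SVP in the gas phase: the endo meta path, 12.8 kcal/mol; the exo meta path, 14.1 kcal/mol, and the endo ortho path, 14.9 kcal/mol, about the same; the exo ortho path, 18.6 kcal/mol.

Now I go path by path. At each saddle point the reacting atoms form a ring of six. By bond order is meant the Wiberg bond order in the IAO basis, at B3LYP-D3(BJ)/def2-SVP. On position along the path, the transition state is central in all four paths.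

I start with the endo meta path. Its saddle point shows lengths of 1.92 Å for C3-C5 and 2.18 Å for C8-O1 at the transition state of the endo meta path. At the transition state of the endo meta path, C8-O1 is less advanced than C3-C5. On average the two forming bonds stand at 42% of their change in bond order at the transition state of the endo meta path.

I move to the exo ortho path. Here I find lengths of 2.03 Å for C8-C5 and 2.07 Å for C3-O1 at the transition state of the exo ortho path. On average the two forming bonds stand at 43% of their change in bond order.

The endo ortho path is next. The optimised structure has lengths of 1.99 Å for C8-C5 and 2.08 Å for C3-O1 at the transition state of the endo ortho path. On average the two forming bonds stand at 43% of their change in bond order.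

That leaves the exo meta path. I read lengths of 1.91 Å for C3-C5 and 2.22 Å for C8-O1 at the transition state of the exo meta path. C3-C5 is further along than C8-O1 at the transition state of the exo meta path. On average the two forming bonds stand at 41% of their change in bond order at the transition state of the exo meta path.

I set the four side by side now. Synchronicity is my next question. In rising order of the synchronicity at the transition state: the exo meta path, 0.66, and the endo meta path, 0.68, about the same; the endo ortho path, 0.83, and the exo ortho path, 0.84, about the same.

I return to the barriers, pair by pair. Within the meta pairing, the endo meta path is favoured over the exo meta path, of the paths computed. In numbers, the barrier in electronic energy above the separated molecules at ωB97M-V/def2-TZVP//B3LYP-D3(BJ)/def2-SVP in the gas phase of the endo meta path lies 1.3 kcal/mol below that of the exo meta path. I keep endo and switch the pairing: the barrier in electronic energy above the separated molecules at ωB97M-V/def2-TZVP//B3LYP-D3(BJ)/def2-SVP in the gas phase of the endo meta path lies 2.1 kcal/mol below that of the endo ortho path.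

Now the reaction energies. In rising order of the reaction energy in electronic energy between the separate, relaxed molecules of the two sides at ωB97M-V/def2-TZVP//B3LYP-D3(BJ)/def2-SVP in the gas phase: the endo meta path, -19.2 kcal/mol, and the exo meta path, -18.9 kcal/mol, about the same; the endo ortho path, -17.3 kcal/mol, and the exo ortho path, -16.7 kcal/mol, about the same. Does the reaction energy go along with the barrier here? Among the four paths, in every pair that differs in both, the lower barrier in electronic energy above the separated molecules at ωB97M-V/def2-TZVP//B3LYP-D3(BJ)/def2-SVP in the gas phase goes with the lower reaction energy between the separate, relaxed molecules of the two sides; in two further pairs the barrier differs though the reaction energy does not.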